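A: Start with the bonds. In `[H]/[N:9]=[C:4](/N)[CH2:2][CH2:8][NH2:3]` the N3-H3 bond breaks, the N9-H3 bond forms, and the C2-C8 bond breaks. That leaves two fragments, `N[C:4]([NH2:9])=[CH2:2]` and `[NH:3]=[CH2:8]`.

B: And the drawn double bonds move as well. C8-N3 rises to a double bond, C2-C4 rises to a double bond, and C4-N9 drops to a single bond. Count the atoms involved for me.

A: N9, C4, C2, C8, N3 and H3. The reacting atoms form a ring of six in the transition state, and H3 crosses from one nitrogen to the other.

B: Then the open questions. Where on the path does the transition state lie? Does H3 leave N3 while it binds to N9, or does one of these events come ahead of the other? How high is the climb?

A: Conventions before any value. For the energies, the level is B3LYP-D3(BJ)/def2-SVP in the gas phase and the energies are given in electronic energy, unless something else is named; a barrier is counted from the minimum at the reactant end of the path. For the bonds, by bond order is meant the Wiberg bond order in the IAO basis, by charge the IAO charge.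

B: Good. Take a point close to the reactant end and look at where H3 stands between its two nitrogens, and at the carbon-carbon distance.

A: The calculation gives that at 2% of the stretch of the path in which the bonds change the electronic energy at B3LYP-D3(BJ)/def2-SVP in the gas phase is 8.7 kcal/mol above the minimum at the reactant end of the path, with N9-H3 at 1.99 Å (bond order 0.05), N3-H3 at 1.02 Å (0.87), C2-C8 at 1.66 Å (0.91).

B: Next I want the top of the path. Where is it?

A: According to the calculation, the transition state lies at 57% of the stretch of the path in which the bonds change. As a description of its character, judged by how far the bond changes have come, the transition state is central.

B: And the hydrogen transfer itself, the question of sequence?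

A: The calculation finds that along the path N3-H3 and N9-H3 change together. At the saddle point itself, at the transition state, N3-H3 and N9-H3 are about equally far along.

B: Is there any resting place on the way, a second act?

A: By the calculation, the path has a single stage.

B: Now the product end. Look again at H3, this time from the side of N9, and at the gap between the two carbon atoms that used to be joined.

A: There the calculation gives that at 98% of the stretch of the path in which the bonds change the electronic energy at B3LYP-D3(BJ)/def2-SVP in the gas phase is 33.7 kcal/mol above the minimum at the reactant end of the path, with N9-H3 at 1.04 Å (bond order 0.82), N3-H3 at 1.94 Å (0.08), C2-C8 at 2.52 Å (0.12).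

B: That leaves the height. What does the path's own level give for the climb?

A: The calculation gives a 43.2 kcal/mol barrier in electronic energy above the minimum at the reactant end of the path at B3LYP-D3(BJ)/def2-SVP in the gas phase.

B: And a second level on the same geometries?

A: There the calculation gives a 50.1 kcal/mol barrier in electronic energy above the minimum at the reactant end of the path at ωB97M-V/def2-TZVP//B3LYP-D3(BJ)/def2-SVP in the gas phase.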